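`C[Si](C)(C)[C:6](=[CH2:4])[CH2:7][O:5][S@@:3](C)=O`

Five atoms make up the ring in which the bonds change: S3, O5, C7, C6 and C4. The reaction as drawn is `C[Si](C)(C)[C:6](=[CH2:4])[CH2:7][O:5][S@@:3](C)=O>>C[Si](C)(C)[C:6]([CH2:4][S@:3](C)(=O)=[O:5])=[CH2:7]`. The step drawn here, read from left to right, is a [2,3] rearrangement of an allyl sulfinate to an allyl sulfone.

Read the reactant along that ring. S3 carries a methyl group and a doubly bonded oxygen, and its single bond to O5 connects it to the methylene carbon C7. C7 is bonded to C6, the carbon that bears the trimethylsilyl group, and C6 is joined by a double bond to the terminal methylene carbon C4. The three carbons C7, C6 and C4 form a chain, and S3 is attached through O5 to one end of it. In the product S3 is bonded directly to the other end, C4, and it keeps O5, the methyl group and its other oxygen. So C4-S3 forms and C7-O5 breaks. Along with them, C6-C7 rises to a double bond, C4-C6 drops to a single bond and O5-S3 rises to a double bond.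

Energies and bond orders now enter the account. Unless something else is named, an energy here is an electronic energy at B3LYP-D3(BJ)/def2-SVP in the gas phase, and a barrier is counted from the minimum at the reactant end of the path. Charges are IAO charges and bond orders are Wiberg bond orders in the IAO basis. The saddle point between the two ends of the path comes next. Where does the transition state lie? The transition state comes at 38% of the stretch of the path in which the bonds change. Judged by how far the bond changes have come at the transition state, 47% on average (under 40% early, over 60% late), the transition state is central; the per cent of the stretch says where it lies on the way, which is another measure.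

C4-S3 and C7-O5 are the bonds to read there: at 38% of the stretch of the path in which the bonds change the electronic energy at B3LYP-D3(BJ)/def2-SVP in the gas phase is 33.7 kcal/mol above the minimum at the reactant end of the path, with C4-S3 at 2.52 Å (bond order 0.23), C7-O5 at 2.10 Å (0.34). Which of the two has come further? At the transition state, C4-S3 is less advanced than C7-O5.

The ring of five atoms passes through this saddle point on the way from one minimum to the other. How high is the barrier? The calculation finds a barrier in electronic energy above the minimum at the reactant end of the path at B3LYP-D3(BJ)/def2-SVP in the gas phase that comes to 33.7 kcal/mol. Beside it stands a barrier in electronic energy above the minimum at the reactant end of the path at ωB97M-V/def2-TZVP//B3LYP-D3(BJ)/def2-SVP in the gas phase that comes to 34.6 kcal/mol.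

The drawing has C4-S3 as the bond that forms and C7-O5 as the bond that breaks. Do they change together or one after the other? Along the path C4-S3 lags behind C7-O5. C7-O5 reaches half of its change at 30% of the stretch of the path in which the bonds change, and C4-S3 reaches half of its change at 57% of that stretch. Along the path the bonds change in one stage.

S3 has yet to reach its place on C4. How far has C4-S3 come beyond the saddle point? At 97% of the stretch of the path in which the bonds change the electronic energy at B3LYP-D3(BJ)/def2-SVP in the gas phase is 13.7 kcal/mol above the minimum at the reactant end of the path, with C4-S3 at 1.96 Å (bond order 0.67), C7-O5 at 2.66 Å (0.03). The point at 97% of that stretch is not the path's end: its energy stands 10.2 kcal/mol above the minimum at the product end of the path. The calculation has a reaction energy in electronic energy between the minima at the two ends of the path at B3LYP-D3(BJ)/def2-SVP in the gas phase that comes to 3.5 kcal/mol. Oxidised sulfur needs a larger basis than def2-SVP. On the same geometries the more reliable ωB97M-V/def2-TZVP gives this step a reaction energy of -11.2 kcal/mol. In electronic energy the step is therefore downhill, not uphill.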